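`C[C:4](=[O:9])[N-:8][N+:5]#[C:7]c1ccc([N+](=O)[O-])cc1`

Look at the left-hand side with me. What sits on C7? A para-nitrophenyl group, and C7 is triply bonded to N5, which bears a formal positive charge. N8 bears a formal negative charge and links N5 to C4. And C4? It carries a methyl group and a double bond to O9, so C4 and O9 belong to an acetyl group on N8. Here is the step as drawn: `C[C:4](=[O:9])[N-:8][N+:5]#[C:7]c1ccc([N+](=O)[O-])cc1>>C[c:4]1[o:9][c:7](-c2ccc([N+](=O)[O-])cc2)[n:5][n:8]1`. As drawn, from left to right, this step is a ring closure of an N-acyl nitrile imine to a 1,3,4-oxadiazole.

Which bond is new? C7-O9 forms. The product carries a ring of five atoms. What else changes in the drawing? C4-O9 drops to a single bond, N8-C4 rises to a double bond, and C7-N5 drops to a double bond.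

The saddle point and the minima on both sides were optimised at B3LYP-D3(BJ)/def2-SVP in the gas phase, and every other level is a single point on those structures. That leaves you with two questions. How high is the barrier at each level? And how far does each level stand from the geometry's own level? One convention covers everything below: the level is B3LYP-D3(BJ)/def2-SVP in the gas phase and the energies are given in electronic energy, unless something else is named; a barrier is counted from the reactant at its lowest located minimum.

So how high is the climb? Start with a barrier of 5.8 kcal/mol in electronic energy above the reactant at its lowest located minimum at B3LYP-D3(BJ)/def2-SVP in the gas phase, the figure for the geometry's own level. The single point next in line brings a barrier of 5.0 kcal/mol in electronic energy above the reactant at its lowest located minimum at B3LYP/6-31G(d)//B3LYP-D3(BJ)/def2-SVP in the gas phase. Behind it stands a barrier of 5.6 kcal/mol in electronic energy above the reactant at its lowest located minimum at B3LYP-D3(BJ)/def2-TZVP//B3LYP-D3(BJ)/def2-SVP in the gas phase. Now a new name enters, with a barrier of 7.0 kcal/mol in electronic energy above the reactant at its lowest located minimum at M06-2X/6-311+G(d,p)//B3LYP-D3(BJ)/def2-SVP in the gas phase. Its partner with the other basis set has a barrier of 7.4 kcal/mol in electronic energy above the reactant at its lowest located minimum at M06-2X/def2-TZVP//B3LYP-D3(BJ)/def2-SVP in the gas phase. The remaining single point comes to a barrier of 4.3 kcal/mol in electronic energy above the reactant at its lowest located minimum at ωB97M-V/def2-TZVP//B3LYP-D3(BJ)/def2-SVP in the gas phase.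

What about the two ends of the path? How much energy separates them? At the geometry's own level you get a -33.9 kcal/mol reaction energy in electronic energy between the separate, relaxed molecules of the two sides at B3LYP-D3(BJ)/def2-SVP in the gas phase. The next single point brings a -36.3 kcal/mol reaction energy in electronic energy between the separate, relaxed molecules of the two sides at B3LYP/6-31G(d)//B3LYP-D3(BJ)/def2-SVP in the gas phase. Behind it stands a -32.7 kcal/mol reaction energy in electronic energy between the separate, relaxed molecules of the two sides at B3LYP-D3(BJ)/def2-TZVP//B3LYP-D3(BJ)/def2-SVP in the gas phase. The new name enters with a -40.2 kcal/mol reaction energy in electronic energy between the separate, relaxed molecules of the two sides at M06-2X/6-311+G(d,p)//B3LYP-D3(BJ)/def2-SVP in the gas phase. Its partner has a -39.9 kcal/mol reaction energy in electronic energy between the separate, relaxed molecules of the two sides at M06-2X/def2-TZVP//B3LYP-D3(BJ)/def2-SVP in the gas phase. The remaining single point gives a -43.5 kcal/mol reaction energy in electronic energy between the separate, relaxed molecules of the two sides at ωB97M-V/def2-TZVP//B3LYP-D3(BJ)/def2-SVP in the gas phase.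

Now set each single point beside the geometry's own level, in the same order, and return to the barrier. To begin, set against B3LYP-D3(BJ)/def2-SVP, B3LYP/6-31G(d)//B3LYP-D3(BJ)/def2-SVP moves the barrier, counted from the reactant at its lowest located minimum, by 0.8 kcal/mol, which counts as about the same, both in electronic energy in the gas phase. Next, set against B3LYP-D3(BJ)/def2-SVP, B3LYP-D3(BJ)/def2-TZVP//B3LYP-D3(BJ)/def2-SVP moves the barrier, counted from the reactant at its lowest located minimum, by 0.2 kcal/mol, which counts as about the same, both in electronic energy in the gas phase. Third in line, set against B3LYP-D3(BJ)/def2-SVP, M06-2X/6-311+G(d,p)//B3LYP-D3(BJ)/def2-SVP raises the barrier, counted from the reactant at its lowest located minimum, by 1.1 kcal/mol, both in electronic energy in the gas phase. Fourth, set against B3LYP-D3(BJ)/def2-SVP, M06-2X/def2-TZVP//B3LYP-D3(BJ)/def2-SVP raises the barrier, counted from the reactant at its lowest located minimum, by 1.6 kcal/mol, both in electronic energy in the gas phase. And at the end of the row, set against B3LYP-D3(BJ)/def2-SVP, ωB97M-V/def2-TZVP//B3LYP-D3(BJ)/def2-SVP lowers the barrier, counted from the reactant at its lowest located minimum, by 1.6 kcal/mol, both in electronic energy in the gas phase.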